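The cyano member: `COC(=O)[C:9](C)=[N+:3]=[N-:6].N#C[C:7]#[CH:1]>>COC(=O)[C@@:9]1(C)[N:3]=[N:6][C:7](C#N)=[CH:1]1`

The chloro member: `COC(=O)[C:9](C)=[N+:3]=[N-:6].Cl[C:7]#[CH:1]>>COC(=O)[C@:9]1(C)[N:3]=[N:6][C:7](Cl)=[CH:1]1`

Each of the two reactions drawn here, read from left to right, is a 1,3-dipolar cycloaddition of a diazo compound to an alkyne.

One group separates the two structures: C7 of the alkyne carries a cyano group in the cyano member and a chloro group in the chloro member. The diazo compound is one and the same molecule in both reactions, and its C9 bears a methyl ester group and a methyl group. C9 is doubly bonded to N3, which carries a formal positive charge, and N3 is doubly bonded to the terminal N6, which carries a formal negative charge. In the alkyne, C7 is triply bonded to C1, and C1 bears a hydrogen atom. In both reactions two bonds form, C9-C1 and N6-C7, and no bond breaks; C9-N3 drops to a single bond, and C1-C7 drops to a double bond. The changed group sits directly on C7, an atom that gains a new bond. Each product is a ring of five atoms, C9, N3, N6, C7 and C1, with a double bond between N3 and N6 and another between C7 and C1.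

Which barrier is the lower is said only for gaps over 1.0 kcal/mol; the barriers are told in electronic energy, all of them at B3LYP-D3(BJ)/def2-SVP; the two barriers have one kind of zero: the separated molecules; each structure is the one optimised in the gas phase, and the solvent model is laid on it by a single point.

In the gas phase, the cyano member has a barrier of 9.8 kcal/mol and the chloro member one of 14.0 kcal/mol, a gap of 4.2 kcal/mol with the cyano member as the lower.

The cyano member comes to a barrier of 8.9 kcal/mol in a conductor-like polarizable continuum model of acetonitrile, the chloro member to one of 14.9 kcal/mol: the cyano member has the lower one, by 6.0 kcal/mol.

With the change of medium the cyano member's barrier moves by -0.9 kcal/mol and the chloro member's by +0.9 kcal/mol: the gap (the chloro member's barrier less the cyano member's) goes from +4.2 kcal/mol to +6.0 kcal/mol and so moves by 1.8 kcal/mol.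

For the 326 pairs counted in this class, which 312 reactions make up, a single barrier moves by a median of 1.5 kcal/mol, the gap of a pair by a median of 0.6 kcal/mol, signs left aside; eight of ten gaps keep within 1.4 kcal/mol; counted over the 225 pairs whose gap is called in the gas phase: the same order in the conductor-like model of acetonitrile in 203, the other order in 1, too close to call in 21; this pair is one of those counted.

For a further pair of this class, carry the gap over from the gas phase to the conductor-like model of acetonitrile unchanged and allow 1.4 kcal/mol, which covers eight cases of ten; against a gap's 0.6 kcal/mol, a barrier's own median move is 1.5 kcal/mol: twice as much or more; what is counted is how the change of medium carries through a pair, not the error of the continuum model.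

With 1.8 kcal/mol, the move of this pair's gap lies beyond the 1.4 kcal/mol that eight of ten keep; the order of the two holds, with the cyano member the lower in the gas phase as in the conductor-like model of acetonitrile.

How often such an estimate holds was counted on some computed cases of the class; for further cases it may hold less often.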